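Start at the reactant end of the path and trust only what is drawn: `C/[N:1]=[N+:4](\C)[N-:9]C(=O)C(F)(F)F.C[Se][CH:6]=[CH2:7]>>C[Se][C@H:6]1[N:1](C)[N:4](C)[N:9](C(=O)C(F)(F)F)[CH2:7]1`. The step drawn here, read from left to right, is a 1,3-dipolar cycloaddition of an azimine to an alkene.

Check the three nitrogens one at a time. N4 stands in the middle of the chain, bears a methyl group and carries the formal positive charge. N1 bears the other methyl group and is joined to N4 by a double bond. N9 carries the formal negative charge, is joined to N4 by a single bond and bears a carbonyl group that ends in the trifluoromethyl group. Now the alkene. C6 bears the methylseleno group, C7 is a methylene end, and C6-C7 is a double bond.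

Compare the two sides of the arrow atom by atom. N1 and N9 are the two ends of the chain, and C6 and C7 are the two ends of the alkene; only these four atoms gain a new partner. Two bonds form, N1-C6 and N9-C7. N1-N4 drops to a single bond. C6-C7 drops to a single bond. N4 gains no new partner: it keeps its methyl group and stays in the middle. The selenium atom keeps both of its bonds on the two sides of the arrow, and the carbonyl group stays on N9. The product is drawn with a five-membered ring, and every formal charge is gone from it. The transition state located by the calculation has the endo shape.

Two conventions come next, and neither may be taken for granted. Barriers are counted from the complex of the two partners; unless something else is named they are given in electronic energy, in the gas phase, at B3LYP-D3(BJ)/def2-SVP. Charges are IAO charges and bond orders are Wiberg bond orders in the IAO basis.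

How far is N1 from C6, and N9 from C7? 2% into the stretch of the path in which the bonds change, the electronic energy at B3LYP-D3(BJ)/def2-SVP in the gas phase stands at 4.4 kcal/mol above the complex of the two partners; N1-C6 is 2.75 Å long (bond order 0.05), N9-C7 is 2.57 Å long (0.06).

Where does the transition state lie? The transition state lies at 55% of the stretch of the path in which the bonds change. Judged by how far the bond changes have come, the transition state is central. The path runs in one stage.

How high does it stand? The calculation gives a 16.1 kcal/mol barrier in electronic energy above the complex of the two partners at B3LYP-D3(BJ)/def2-SVP in the gas phase. Beside it stands a 22.1 kcal/mol barrier in electronic energy above the complex of the two partners at ωB97M-V/def2-TZVP//B3LYP-D3(BJ)/def2-SVP in the gas phase.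

Past the transition state, how long are N1-C6 and N9-C7? 75% into the stretch of the path in which the bonds change, the electronic energy at B3LYP-D3(BJ)/def2-SVP in the gas phase stands at 7.9 kcal/mol above the complex of the two partners; N1-C6 is 1.90 Å long (bond order 0.68), N9-C7 is 1.77 Å long (0.73). The point at 75% of that stretch is not the path's end: its energy stands 34.6 kcal/mol above the minimum at the product end of the path. The step comes out with a reaction energy of -26.7 kcal/mol in electronic energy between the minima at the two ends of the path at B3LYP-D3(BJ)/def2-SVP in the gas phase.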